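`C[NH:5][CH:1]=O.N/[CH:6]=[CH:4]\O`

Two bonds have to be made, C1-C6 and N5-C4, and one has to be given up, for N5-C1 breaks. The partners are `C[NH:5][CH:1]=O` and `N/[CH:6]=[CH:4]\O`. In the amide, N5 carries a methyl group and a hydrogen and is joined to the formyl carbon C1. In the alkene, C6 carries the amino group and C4 the hydroxyl group, and the two carbons are drawn with a double bond between them. The product `C[NH:5][CH:4](O)[CH:6](N)[CH:1]=O` shows what has happened: the formyl group now stands on C6, the methylamino group stands on C4, and C4-C6 drops to a single bond. The amide has been split at its carbon-nitrogen bond and its two parts have been added across the alkene. At the saddle point the reacting atoms C1, C6, C4 and N5 form a ring of four atoms.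

The saddle point and the minima on both sides were optimised at B3LYP-D3(BJ)/def2-SVP in the gas phase; every other level enters as single points on those geometries. How high is the barrier of such an exchange of bonds, and how does the number depend on the level at which it is evaluated? A convention is needed before any energy is quoted: barriers are counted from the separated molecules; unless something else is named they are given in electronic energy, in the gas phase, at B3LYP-D3(BJ)/def2-SVP.

At the geometry's own level the calculation finds a barrier of 41.7 kcal/mol in electronic energy above the separated molecules at B3LYP-D3(BJ)/def2-SVP in the gas phase. What does the dispersion correction contribute to this number? With the correction left out, the energies on the same geometries yield a barrier of 48.1 kcal/mol in electronic energy above the separated molecules at B3LYP/def2-SVP//B3LYP-D3(BJ)/def2-SVP in the gas phase. Stated as a difference, at B3LYP-D3(BJ)/def2-SVP, in electronic energy, the D3(BJ) dispersion term lowers the barrier, counted from the separated molecules, by 6.3 kcal/mol.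

Two levels with the triple-zeta basis set remain. What do they make of the same step? One of them comes to a barrier of 46.8 kcal/mol in electronic energy above the separated molecules at M06-2X/def2-TZVP//B3LYP-D3(BJ)/def2-SVP in the gas phase. Against the geometry's own level, in electronic energy in the gas phase, the change from B3LYP-D3(BJ)/def2-SVP to M06-2X/def2-TZVP//B3LYP-D3(BJ)/def2-SVP raises the barrier, counted from the separated molecules, by 5.0 kcal/mol. The other of the two comes out with a barrier of 45.3 kcal/mol in electronic energy above the separated molecules at ωB97M-V/def2-TZVP//B3LYP-D3(BJ)/def2-SVP in the gas phase. Here, in electronic energy in the gas phase, the change from B3LYP-D3(BJ)/def2-SVP to ωB97M-V/def2-TZVP//B3LYP-D3(BJ)/def2-SVP raises the barrier, counted from the separated molecules, by 3.6 kcal/mol.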